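At a glance, `COc1cccc([C:9](=[O:8])/[CH:6]=[CH:1]\[O:4][SiH3:3])c1>>COc1cccc(/[C:9]([O:8][SiH3:3])=[CH:6]/[CH:1]=[O:4])c1` draws the eye to the silicon on O4 and to the carbonyl oxygen O8 at the other end of the chain. The step drawn here, read from left to right, is a 1,5-shift of a silyl group between the two oxygens of a silyl enol ether of a 1,3-dicarbonyl compound. The five atoms O4, C1, C6, C9 and O8 form an open chain, and the aryl ring with its methoxy group hangs on C9. In the drawn product the silicon stands on O8, and C1 bears an aldehyde oxygen. O8-Si3 forms and O4-Si3 breaks. C9-C6 rises to a double bond and C1-O4 rises to a double bond, while O8-C9 drops to a single bond and C6-C1 drops to a single bond.

The forecaster pictured silicon as large and ready to expand its coordination. It reasoned that the transfer would run through a pentacoordinate silicon with both oxygens partially bonded. The forecaster expected a fast shift because no bond would be fully broken before the new one formed. It assumed that the negative charge would stay delocalized over the three carbons and two oxygens throughout. The forecaster judged that the barrier should stay under what an all-carbon sigmatropic shift would demand. The forecaster thought the aryl ring with its methoxy group would change the energy balance only mildly. The reactant should conjugate the ring with a ketone, and the product should conjugate it with an enol ether tied in turn to an aldehyde. The two sides would then lie close in energy, and the transition state should sit near the middle of the path. The forecaster reasoned that the two oxygens were similar enough in basicity for both partial bonds to stretch by a comparable amount. The forecaster expected the forming bond to O8 to be slightly longer since O4 should be the somewhat better donor.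

How long are the two bonds to silicon at the saddle point? The calculation starts from O4-Si3 at 1.72 Å at the reactant end of the path. The saddle point then has O4-Si3 at 1.90 Å at the transition state. The forecast of 2.00 Å for O4-Si3 was 0.10 Å too long, which counts as a hit. Next comes O8-Si3 at 1.90 Å. The forecast of 2.08 Å for O8-Si3 was 0.18 Å too long. O8-Si3 at the transition state, 1.90 Å, and O4-Si3, 1.90 Å, are about the same. The path closes with O8-Si3 at 1.72 Å at the product end of the path.

How far has each bond come? The charges are IAO charges and the bond orders are of Wiberg's kind, in the IAO basis, at B3LYP-D3(BJ)/def2-SVP. The two bonds to silicon carry a bond order of 0.47 for O8-Si3 at the transition state and a bond order of 0.48 for O4-Si3. In the chain, the calculation has a bond order of 1.31 for C9-C6 and a bond order of 1.41 for C1-O4. Beside them stand a bond order of 1.38 for O8-C9 and a bond order of 1.41 for C6-C1. O8-Si3 has covered 61% of the way to its product bond order, and O4-Si3 has covered 40% of the way to its product bond order. The two forming and breaking bonds have made 50% of their change in bond order on average. Along the path the bonds change in one stage. The blind forecast that the transition state would be central holds: the saddle point is central.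

What remains is the energy of the shift. The level is ωB97X-D/def2-SVP//B3LYP-D3(BJ)/def2-SVP in the gas phase and the energies are given in free energy (harmonic, 1 M), unless something else is named; a barrier is counted from the reactant at its lowest located minimum. Between the two sides stands a 1.1 kcal/mol reaction energy in free energy (harmonic, 1 M) between the separate, relaxed molecules of the two sides at ωB97X-D/def2-SVP//B3LYP-D3(BJ)/def2-SVP in the gas phase. The shift itself has a barrier of 6.6 kcal/mol in free energy (harmonic, 1 M) above the reactant at its lowest located minimum at ωB97X-D/def2-SVP//B3LYP-D3(BJ)/def2-SVP in the gas phase. The blind forecast of 17.0 kcal/mol for the barrier in free energy (harmonic, 1 M) above the reactant at its lowest located minimum at ωB97X-D/def2-SVP//B3LYP-D3(BJ)/def2-SVP in the gas phase was 10.4 kcal/mol too high.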